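`CC(=O)[C:7]#[N+:8][O-:2].C1COC([C:9]#[N:3])O1`

Groups at the reacting atoms, straight off the drawing: an acetyl group sits on C7 of `CC(=O)[C:7]#[N+:8][O-:2]`, bonded through its carbonyl carbon, and a dioxolane ring sits on C9 of `C1COC([C:9]#[N:3])O1`, bonded through its carbon between the two ring oxygens. The product as drawn is `CC(=O)[c:7]1[n:8][o:2][c:9](C2OCCO2)[n:3]1`. The step drawn here, read from left to right, is a 1,3-dipolar cycloaddition of a nitrile oxide to a cyano group.

In the nitrile oxide, C7 is triple-bonded to N8, N8 carries the formal plus charge, and O2, single-bonded to N8, carries the formal minus charge. In the cyano group, C9 is triple-bonded to N3, and neither atom carries a formal charge. Two bonds form: C7-N3 and O2-C9. The product has a five-membered oxadiazole ring with no formal charges, in which O2 stands between N8 and C9, and N3 stands between C7 and C9. C7-N8 and N3-C9, drawn triple on the left, are ring bonds on the right. At the saddle point the reacting atoms form a ring of five atoms.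

All barriers rest on electronic energies from B3LYP-D3(BJ)/def2-SVP; each barrier stands above the separated molecules; every structure stays as optimised in the gas phase; a solvent model changes the energy alone. This step's barrier is 8.0 kcal/mol in the gas phase and 10.1 kcal/mol in a conductor-like polarizable continuum model of toluene; that makes a shift of +2.1 kcal/mol. With 66 steps of this class counted, the shifts centre on a median of +2.0 kcal/mol, with eight of ten inside +1.4 kcal/mol to +2.7 kcal/mol; this step is one of the counted; it lies within that span. For a further step that belongs to this class, the barrier in the conductor-like model of toluene is estimated as the one in the gas phase plus 2.0 kcal/mol; the margin that goes with the estimate is 0.7 kcal/mol, the span's greatest distance from the median; the margin is on the shift alone, not on how true the continuum model is. This step's barrier by the rule is 8.0 kcal/mol plus 2.0 kcal/mol, which is 10.0 kcal/mol, and the calculation in the conductor-like model of toluene has 10.1 kcal/mol; the gap, 0.1 kcal/mol, lies inside the margin; the barrier in the gas phase, left as it is, lies 2.1 kcal/mol from the value computed in the conductor-like model of toluene.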